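The ring in which the bonds change has six atoms at the saddle point of the step `C/[N:4]=[CH:8]\C.O[CH2:5][NH:2][NH2:7]>>C[NH:4][CH:8](C)[CH2:5]O.[H]/[N:7]=[N:2]\[H]`: C5, C8, N4, H7, N7 and N2. In `O[CH2:5][NH:2][NH2:7]`, C5 carries the hydroxyl group and is bonded to N2, and H7 sits on N7. In `C/[N:4]=[CH:8]\C`, C8 and N4 are joined by a double bond, and each of them carries a methyl group. Two bonds form, C5-C8 and H7-N4. Two bonds break, C5-N2 and N7-H7. N2-N7 rises to a double bond, and C8-N4 drops to a single bond.

The saddle point and the minima on both sides were optimised at B3LYP-D3(BJ)/def2-SVP in the gas phase; the two other levels are single points on those structures. How high is the barrier at each of the three levels? What reaction energy does each level give? And what separates each single point from the level of the geometry?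

Barriers are counted from the separated molecules; unless something else is named they are given in electronic energy, in the gas phase, at B3LYP-D3(BJ)/def2-SVP. For this step the calculation gives a barrier in electronic energy above the separated molecules at B3LYP-D3(BJ)/def2-SVP in the gas phase that comes to 66.0 kcal/mol. The first single point yields a barrier in electronic energy above the separated molecules at B3LYP/def2-SVP//B3LYP-D3(BJ)/def2-SVP in the gas phase that comes to 72.6 kcal/mol. The second single point yields a barrier in electronic energy above the separated molecules at M06-2X/def2-TZVP//B3LYP-D3(BJ)/def2-SVP in the gas phase that comes to 81.1 kcal/mol.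

Now the two sides of the step, taken in the same sequence of levels. The level of the geometry has a reaction energy in electronic energy between the separate, relaxed molecules of the two sides at B3LYP-D3(BJ)/def2-SVP in the gas phase that comes to 7.7 kcal/mol. The first single point has a reaction energy in electronic energy between the separate, relaxed molecules of the two sides at B3LYP/def2-SVP//B3LYP-D3(BJ)/def2-SVP in the gas phase that comes to 9.8 kcal/mol. The second single point has a reaction energy in electronic energy between the separate, relaxed molecules of the two sides at M06-2X/def2-TZVP//B3LYP-D3(BJ)/def2-SVP in the gas phase that comes to 8.4 kcal/mol.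

That leaves the shifts of the barrier, measured from the level of the geometry. Going from B3LYP-D3(BJ)/def2-SVP to B3LYP/def2-SVP//B3LYP-D3(BJ)/def2-SVP, in electronic energy in the gas phase, raises the barrier, counted from the separated molecules, by 6.6 kcal/mol. Then, going from B3LYP-D3(BJ)/def2-SVP to M06-2X/def2-TZVP//B3LYP-D3(BJ)/def2-SVP, in electronic energy in the gas phase, raises the barrier, counted from the separated molecules, by 15.1 kcal/mol.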